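`FC(F)(F)[C:2]#[N+:1][O-:3].COC(=O)[C:6](CO)=[CH2:4]`

Notes to self on this cycloaddition. The bonds change in a ring of five atoms: C2, N1 and O3 from one molecule, C4 and C6 from the other. To fix names, partner A is `[O-:3][N+:1]#[C:2]C(F)(F)F`, which bears N1, C2 and O3, and partner B is `[CH2:4]=[C:6](CO)C(=O)OC`, which bears C4 and C6. The whole step with labels is `FC(F)(F)[C:2]#[N+:1][O-:3].COC(=O)[C:6](CO)=[CH2:4]>>COC(=O)[C@@:6]1(CO)[O:3][N:1]=[C:2](C(F)(F)F)[CH2:4]1`.

Reading the drawing: C2-C4 forms and O3-C6 forms. The triple bond C2-N1 drops to a double bond, and the double bond C4-C6 drops to a single bond. The product holds a five-membered ring with one carbon-nitrogen double bond left in it.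

What sits on the reacting atoms? C2 carries the trifluoromethyl group. C4 is a plain methylene end. C6 carries both the methyl ester group and the hydroxymethyl group, so it ends up with four non-hydrogen neighbours once the oxygen is attached. The two ends of each partner are unlike, which raises the questions. How long is each new bond at the saddle point? Do the two close in one go? How much of the change is already done there?

Geometry comes up next in these notes. The optimised saddle point has C2-C4 at 2.17 Å and O3-C6 at 2.55 Å at the transition state. For reference, the finished ring shows a C2-C4 distance of 1.50 Å at the product end of the path and an O3-C6 distance of 1.46 Å.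

For the degree of bonding, the bond orders are of Wiberg's kind, in the IAO basis, at B3LYP-D3(BJ)/def2-SVP. By that count C2-C4 stands at 30% of its change in bond order at the transition state, and O3-C6 stands at 16% of its change in bond order. As for the location between the two sides, this is an early transition state. On the sequence, along the path O3-C6 lags behind C2-C4, and along the path the bonds change in one stage.

What does it cost to bend each partner into the shape it has at the saddle point? A convention is needed here: barriers are counted from the separated molecules; unless something else is named they are given in free energy (harmonic, 1 atm), in the gas phase, at ωB97X-D/def2-TZVP//B3LYP-D3(BJ)/def2-SVP. In the calculation the 14.3 kcal/mol of electronic energy to distort partner A, the 3.2 kcal/mol of electronic energy to distort partner B and the electronic interaction energy of -13.9 kcal/mol between them add up to the barrier of 3.6 kcal/mol in electronic energy above the separated molecules at B3LYP-D3(BJ)/def2-SVP in the gas phase.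

How high is the climb in free energy, and where does the step end? The computed result is a barrier in free energy (harmonic, 1 atm) above the separated molecules at ωB97X-D/def2-TZVP//B3LYP-D3(BJ)/def2-SVP in the gas phase that comes to 24.6 kcal/mol. The ring closure finishes with a reaction energy of -33.6 kcal/mol in free energy (harmonic, 1 atm) between the separate, relaxed molecules of the two sides at ωB97X-D/def2-TZVP//B3LYP-D3(BJ)/def2-SVP in the gas phase.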